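Take the structures as drawn: `CC([C:3]([O-:9])=O)(C)Sc1nc2c(s1)cc(cc2)C#N.[CH3:1][Cl:6]>>CC(C)(Sc1sc2c(ccc(c2)C#N)n1)[C:3](=O)[O:9][CH3:1].[Cl-:6]`. What can be trusted before any calculation? Only the drawing. O9 bears the negative charge and sits on C3, which also carries the second oxygen. The neighbour of C3 is a carbon with two methyl groups and a sulfur atom, and that sulfur links it to a fused ring system with a cyano group. C1, the reacting carbon, carries three hydrogens and Cl6. The bond O9-C1 forms and the bond C1-Cl6 breaks, which leaves an ester group and a chloride ion. In kind, the step is a halide displacement at carbon by a carboxylate.

How high is the barrier of this step? That question is empty until two more are answered: which kind of energy, and counted from where? Here, barriers start from the isolated molecules, as gas-phase electronic energy, save where noted. Both geometries and energies were obtained with a neural network potential named OrbMol v2.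

On that count, the step has a barrier that comes to 10.4 kcal/mol in electronic energy above the separated molecules. Does that figure survive a change in the kind of energy? A sceptic has to ask what the next kind contains. The treatment of low modes after Grimme gives each vibration an entropy between that of a harmonic oscillator and that of a free rotor, with softer vibrations lying closer to the rotor, while zero-point energy and enthalpy stay harmonic. With that treatment, this step has a barrier that comes to 21.8 kcal/mol in free energy (low modes treated after Grimme, 1 atm and 298 K) above the isolated molecules. Put as a shift, in free energy, the barrier from the isolated molecules is 11.4 kcal/mol above its value in electronic energy. The path started from a single starting conformer.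

What about the zero itself: can the same saddle point be measured from a second place? It can, and the calculation then finds a barrier that comes to 20.0 kcal/mol in electronic energy above the complex of both partners. How wide is the gap between the two zeros? The answer is that from the two partners' complex the electronic barrier is 9.6 kcal/mol higher than from the separated molecules. And on this second count, what does the free energy say? The step has a barrier that comes to 21.0 kcal/mol in free energy above the complex of both partners. The potential was fitted to ωB97M-V/def2-TZVPD.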